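In `Cl[C:5]([CH:6]=[CH2:9])=[CH2:4].FC(F)[CH:3]=[O:7]>>FC(F)[C@H:3]1[CH2:9][CH:6]=[C:5](Cl)[CH2:4][O:7]1`, two bonds have to be made, C9-C3 and C4-O7. The methylene ends of the diene, C4 and C9, are the carbons that take them; C3 is the aldehyde carbon and O7 its oxygen. C3-O7 drops to a single bond. C9-C6 drops to a single bond, C5-C4 drops to a single bond too, and C6-C5 rises to a double bond. C3, C9, C6, C5, C4 and O7 then make up the six-membered ring of the product, with the difluoromethyl group on C3 and the chlorine on C5. As drawn, from left to right, this step is a hetero-Diels-Alder reaction of a diene with a heterodienophile.

A careful reader asks next where the structures of the path come from. The saddle point and the minima on both sides were optimised at B3LYP-D3(BJ)/def2-SVP, and every other level here is a single point on those geometries. At the saddle point the reacting atoms form a ring of six atoms, and its shape is endo. Two questions stay open. How high is the barrier? And what does a change of level, on these same structures, do to that number? For the energies, unless something else is named, an energy here is an electronic energy at B3LYP-D3(BJ)/def2-SVP in the gas phase and a barrier is counted from the separated molecules.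

The shifts have to be known before the heights. What does a larger basis set on the same geometries do? For that single point, in electronic energy in the gas phase, the change from B3LYP-D3(BJ)/def2-SVP to B3LYP-D3(BJ)/def2-TZVP//B3LYP-D3(BJ)/def2-SVP raises the barrier, counted from the separated molecules, by 4.0 kcal/mol. What, then, of a level with another name altogether, M06-2X/6-311+G(d,p)? Here, in electronic energy in the gas phase, the change from B3LYP-D3(BJ)/def2-SVP to M06-2X/6-311+G(d,p)//B3LYP-D3(BJ)/def2-SVP raises the barrier, counted from the separated molecules, by 4.0 kcal/mol. A third single point remains to be asked about, and for it, in electronic energy in the gas phase, the change from B3LYP-D3(BJ)/def2-SVP to M06-2X/def2-TZVP//B3LYP-D3(BJ)/def2-SVP raises the barrier, counted from the separated molecules, by 5.5 kcal/mol.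

A shift leaves one thing still to be known: the height itself, in the same order of levels, starting from the level of the geometry. Level after level on the same structures (the saddle point and the minima on both sides, from B3LYP-D3(BJ)/def2-SVP), the barrier in electronic energy above the separated molecules in the gas phase reads 15.3 kcal/mol at B3LYP-D3(BJ)/def2-SVP, 19.3 kcal/mol at B3LYP-D3(BJ)/def2-TZVP, 19.3 kcal/mol at M06-2X/6-311+G(d,p) and 20.8 kcal/mol at M06-2X/def2-TZVP.

The other end of the path needs the same scrutiny. What does the product come to, measured against the two separate starting molecules? The optimised minima give a reaction energy of -34.6 kcal/mol between the separate, relaxed molecules of the two sides, in electronic energy at B3LYP-D3(BJ)/def2-SVP in the gas phase. The single points on those minima, taken in the same order, start with a reaction energy of -27.0 kcal/mol between the separate, relaxed molecules of the two sides, in electronic energy at B3LYP-D3(BJ)/def2-TZVP//B3LYP-D3(BJ)/def2-SVP in the gas phase. Next stands a reaction energy of -36.3 kcal/mol between the separate, relaxed molecules of the two sides, in electronic energy at M06-2X/6-311+G(d,p)//B3LYP-D3(BJ)/def2-SVP in the gas phase. Last comes a reaction energy of -35.4 kcal/mol between the separate, relaxed molecules of the two sides, in electronic energy at M06-2X/def2-TZVP//B3LYP-D3(BJ)/def2-SVP in the gas phase.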